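`O=c1o[cH:2][cH:5][c:7](-c2ccccc2)[cH:1]1.FC(F)(F)[C:4]#[CH:6]>>O=C1O[C@@H:2]2[CH:5]=[C:7](c3ccccc3)[C@H:1]1[C:4](C(F)(F)F)=[CH:6]2`

`O=c1o[cH:2][cH:5][c:7](-c2ccccc2)[cH:1]1.OC[C:4]#[CH:6]>>O=C1O[C@H:2]2[CH:5]=[C:7](c3ccccc3)[C@@H:1]1[C:4](CO)=[CH:6]2`

The two reactions drawn here belong to one class: read from left to right, each is a Diels-Alder reaction of a 2-pyrone with an alkyne.

One change separates the two structures: the group on C4 of the alkyne is a trifluoromethyl group in the trifluoromethyl member and a hydroxymethyl group in the hydroxymethyl member. The rest is common to both. The pyrone is a six-membered ring holding a ring oxygen and a carbonyl carbon, with a phenyl group on C7. Its other ring carbons run C1, C7, C5, C2; C1 sits next to the carbonyl carbon and C2 next to the ring oxygen. The alkyne is terminal: C6 carries a hydrogen, and C4 carries the group that varies. Two bonds form, C1-C4 and C2-C6, and no bond breaks as drawn. C5-C2 and C1-C7 drop to single bonds, C7-C5 rises to a double bond, and the C4-C6 triple bond ends up as a double bond. The varied group stands directly on a reacting atom: C4 gains the new bond to C1. Each product is a bridged bicyclic lactone, with a carbocycle running through C1, C7, C5, C2, C6 and C4, and the ester link from the carbonyl carbon to the ring oxygen spanning C1 and C2.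

Electronic energy and the gas phase apply to every barrier here; the energies at both levels rest on the geometries optimised at B3LYP-D3(BJ)/def2-SVP; for either member a barrier is the height above the separated molecules; which barrier is the lower is said only for gaps over 1.0 kcal/mol.

At B3LYP-D3(BJ)/def2-SVP the calculation gives 15.1 kcal/mol for the trifluoromethyl member and 16.9 kcal/mol for the hydroxymethyl member: the trifluoromethyl member has the lower barrier, by 1.8 kcal/mol.

At B3LYP-D3(BJ)/def2-TZVP one finds a barrier of 19.3 kcal/mol for the trifluoromethyl member and of 20.2 kcal/mol for the hydroxymethyl member; the gap, 0.9 kcal/mol, is too close to call.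

The change from B3LYP-D3(BJ)/def2-SVP to B3LYP-D3(BJ)/def2-TZVP moves the trifluoromethyl member's barrier by +4.2 kcal/mol and the hydroxymethyl member's by +3.3 kcal/mol; the gap between the two, counted as the hydroxymethyl member's barrier less the trifluoromethyl member's, changes from +1.8 kcal/mol to +0.9 kcal/mol, by 0.9 kcal/mol.

Across 533 counted pairs of 315 reactions in this class, barriers move by 3.7 kcal/mol in the median, gaps by 0.5 kcal/mol, each taken without its sign; in eight of ten pairs the gap moves by 1.0 kcal/mol at most; 344 of the pairs have a gap that is called at B3LYP-D3(BJ)/def2-SVP: at B3LYP-D3(BJ)/def2-TZVP the order is kept in 296 of these, turned round in none and too close to call in 48; this pair is among those counted.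

For a further pair of this class, take the gap at B3LYP-D3(BJ)/def2-SVP as the estimate of the gap at B3LYP-D3(BJ)/def2-TZVP, usually to within 1.0 kcal/mol; the barriers themselves move at least twice as far: 3.7 kcal/mol in the median against 0.5 kcal/mol; these numbers are on the change of level alone, not on how true either level is.

The gap of this pair moves by 0.9 kcal/mol, which lies within the 1.0 kcal/mol that covers eight cases of ten; the trifluoromethyl member has the lower barrier at B3LYP-D3(BJ)/def2-SVP; at B3LYP-D3(BJ)/def2-TZVP the two are too close to call.

How often such an estimate holds was counted on some computed cases of the class; for further cases it may hold less often.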